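How high is the barrier to turning about this bond? I turn to the drawing. `c1c2c(ccnc2Oc2c[cH:8][c:6](-[c:10]3[c:9](cn[n:1]3[C:3](C)(C)[CH3:5])[CH3:11])[c:7]([CH3:12])c2)oc1` The moving part is C6-C10, which joins a benzene ring to a pyrazole ring. The motion is the passage of two joined aromatic rings through a common plane. Next to the axis, C7 bears a methyl group, C8 bears a hydrogen, C9 bears a methyl group and N1 bears a branched alkyl carbon. The origin of structures and energies is a neural network potential named OrbMol v2.

The forecaster saw only the drawing and the motion. The forecaster thought the rings sat almost at right angles, since any approach to one plane pushed the C7 methyl or the C8 hydrogen into the tert-butyl group, and judged that the uneven flanking groups tilted them a little away from that angle. This passage looked like the harder crossing: the C7 methyl had to go straight past the tert-butyl group on N1, with H12 driving into H5, while H8 passed the C9 methyl in a milder contact. The splayed outer bonds of the five-membered ring seemed to leave some room, and the forecaster allowed the tert-butyl group to rotate and lean, the central bond to stretch and both rings to buckle. Those relaxations, the reasoning ran, softened the clash without removing it, and the flat form gained very little conjugation in return. The forecaster therefore settled on a very high barrier, well above ordinary hindered biaryls.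

I follow the geometry first. The twist of one ring against the other reads 2° at the top of the barrier, against about 85° in the starting form and about 85° in the final form. For the twist at the start the guess came to 83°, about 2° too narrow. At the top of the barrier C7 faces N1 and C8 faces C9. The torsion C7-C6-C10-C9 measures -178° at the top of the barrier. Now I check the contacts. At the top of the barrier, where C7 meets N1, H12···H5 is down to 1.95 Å. On the edge where C8 faces C9, the closest contact at the top of the barrier is H8···H11 at 1.89 Å. Next I look at the frame around the moving bond. At the top of the barrier C6-C10 comes to 1.53 Å; it is 1.48 Å in the starting form and 1.48 Å in the final form. In the starting form the angle C7-C6-C10 is 120°, at the top of the barrier 136°, in the final form 121°. I also follow the tert-butyl group. N1-C3 turns as well on the way. The dihedral angle C10-N1-C3-C5 measures -61° at the top of the barrier.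

Now the energies. The scale is gas-phase electronic energy, from the first minimum, where nothing else is named. I read a barrier of 38.3 kcal/mol in electronic energy and 42.7 kcal/mol as the free energy of activation at 298 K (low modes after Grimme). The path was traced from a single initial conformer. The guess of 40.0 kcal/mol for the barrier in electronic energy ended up 1.7 kcal/mol too high. The potential aims to copy ωB97M-V/def2-TZVPD. Last, I compare the two ends. End minus start comes to 0.9 kcal/mol in electronic energy, and the two count as level. In free energy at 298 K the end lies at 1.6 kcal/mol against the start. The passage with C7 facing C9 was not computed.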